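`C/[CH:3]=[CH:1]/[CH:5]=[CH2:2].O=C1OCC[C:9]1=[CH2:6]`

Let us put one position on the board: C3, an end carbon of the diene, the one that carries a group. We try four groups there: methyl, nitro, bromo and chloro. Everything else in the four reactions is the same, and the methyl member can stand for the drawing: `C/[CH:3]=[CH:1]/[CH:5]=[CH2:2].O=C1OCC[C:9]1=[CH2:6]>>C[C@H:3]1[CH:1]=[CH:5][CH2:2][CH2:6][C@@:9]12CCOC2=O`.

Let us walk around that drawing slowly. The diene runs C3, C1, C5, C2, with double bonds at C1-C3 and C2-C5. The partner is `[CH2:6]=[C:9]1CCOC1=O`, a five-membered ring with an oxygen and a carbonyl group in it. Its ring carbon C9 stands next to the carbonyl carbon and bears the methylene end, C6, by a double bond. Two bonds form, C2-C6 and C3-C9, and the reacting atoms make a ring of six atoms at the transition state. Reading the two sides of the arrow, C5-C1 rises to a double bond, while C2-C5, C1-C3 and C6-C9 each drop to a single bond. What comes out is `C[C@H:3]1[CH:1]=[CH:5][CH2:2][CH2:6][C@@:9]12CCOC2=O`, in which C9 belongs to two rings, the new one and the old one.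

Now to what differs. The other three dienes are `[CH2:2]=[CH:5]/[CH:1]=[CH:3]/[N+](=O)[O-]`, `[CH2:2]=[CH:5]/[CH:1]=[CH:3]/Br` and `[CH2:2]=[CH:5]/[CH:1]=[CH:3]/Cl`. In every member the group sits directly on a reacting atom, C3, and C3 is the carbon that bonds to C9. The two new bonds are therefore of different kinds as drawn. C2 and C6 are both methylene ends, each with two hydrogens. C3 carries its group and one hydrogen, and C9 carries two ring bonds. The atom that joins the group to C3 gives us a way of sorting the members. The methyl member has a carbon there and the nitro member has a nitrogen, drawn with a formal positive charge beside an oxygen with a formal negative charge. The bromo and chloro members go side by side, each with a single halogen atom on C3.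

That leaves us with some open questions. How high is the barrier in each member? What else changes from member to member? And how far has each new bond come at the saddle point?

Before any energy goes on the board, we fix the convention: what follows is electronic energy at ωB97M-V/def2-TZVP on geometries from B3LYP-D3(BJ)/def2-SVP in the gas phase, with each barrier counted from the separated molecules, wherever nothing else is named.

So, how high is the climb for each group? In rising order of the barrier in electronic energy above the separated molecules at ωB97M-V/def2-TZVP//B3LYP-D3(BJ)/def2-SVP in the gas phase: the nitro member, 16.7 kcal/mol, and the methyl member, 16.9 kcal/mol, and the bromo member, 17.1 kcal/mol, and the chloro member, 17.1 kcal/mol, about the same. Across the four we have a range of 0.4 kcal/mol between the lowest and the highest value of the barrier in electronic energy above the separated molecules at ωB97M-V/def2-TZVP//B3LYP-D3(BJ)/def2-SVP in the gas phase in the series. On the geometry calculation alone, the figure is a range of 1.5 kcal/mol between the lowest and the highest value of the barrier in electronic energy above the separated molecules at B3LYP-D3(BJ)/def2-SVP in the gas phase in the series.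

Let us take the other quantities one at a time, and start with the energy of the whole reaction. Where do the four members stand on that? In rising order of the reaction energy in electronic energy between the separate, relaxed molecules of the two sides at ωB97M-V/def2-TZVP//B3LYP-D3(BJ)/def2-SVP in the gas phase: the chloro member, -48.7 kcal/mol, and the bromo member, -48.5 kcal/mol, about the same; the nitro member, -47.0 kcal/mol, and the methyl member, -46.1 kcal/mol, about the same.

Next, a distance. The group stands on C3, so the natural bond to look at is the one that C3 is making. What does C3-C9 measure in each saddle point? In rising order of the length of C3-C9 at the transition state: the chloro member, 2.52 Å, and the bromo member, 2.53 Å, and the nitro member, 2.54 Å, about the same; the methyl member, 2.61 Å.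

And the bond between the two methylene ends, away from the group? On the board go C2-C6 measuring 2.02 Å at the transition state of the methyl member and C2-C6 measuring 2.08 Å at the transition state of the nitro member. Beside them go C2-C6 measuring 2.05 Å at the transition state of the bromo member and C2-C6 measuring 2.06 Å at the transition state of the chloro member.

Lengths are one ruler, and bond orders are another, so we bring those in now: the bond orders are of Wiberg's kind, in the IAO basis, at B3LYP-D3(BJ)/def2-SVP.

Which of the two new bonds has come further in the methyl member? At the transition state of the methyl member, C2-C6 is further along than C3-C9. In figures, C2-C6 has made 49% of its change in bond order at the transition state of the methyl member, and C3-C9 has made 23% of its change in bond order. We move the nitrogen onto C3 and look again: C2-C6 has made 44% of its change in bond order at the transition state of the nitro member, while C3-C9 has made 23% of its change in bond order. The two halogens remain on the board. With bromine on C3, C2-C6 has made 46% of its change in bond order at the transition state of the bromo member, and C3-C9 has made 24% of its change in bond order. With chlorine there, C2-C6 has made 46% of its change in bond order at the transition state of the chloro member, and C3-C9 has made 24% of its change in bond order.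

One question remains for all four: where on the path does the saddle point stand? In the calculation, the transition state is early in all four members.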